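`CCOC(=O)[C@H:9]1[CH:5]=[N:6][CH2:2]1`

The ethyl ester group sits on C9, the one ring carbon that bears a substituent besides hydrogen. C9 has two ring neighbours: C5, a carbon with one hydrogen and a double bond to the nitrogen N6, and C2, a methylene carbon joined to N6 by a single bond. The reaction as drawn is `CCOC(=O)[C@H:9]1[CH:5]=[N:6][CH2:2]1>>CCOC(=O)/[CH:9]=[CH:5]\[N:6]=[CH2:2]`. The reactant is a four-membered ring of three carbons and one nitrogen, and the product holds no ring.

Which bonds must change? C9-C2 breaks, and it stands in the ring opposite C5-N6, the drawn double bond. C9-C5 rises to a double bond. N6-C2 rises to a double bond. C5-N6 drops to a single bond. Counted from the drawing, one bond breaks, none forms, two single bonds become double and one double bond becomes single.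

What does the product look like? The four atoms now form an open chain, read from the ester end as C9, C5, N6 and C2. C9 and C5 each keep their one hydrogen, and C2 remains a methylene end, now double-bonded to N6. The nitrogen stands inside the chain, between two carbons. The ester group and N6 are drawn on the same side of the C9-C5 double bond. The carbonyl and ethyl parts of the ester group stay as they are: none of their bonds is among those that change.

Which shape does the transition state take? The saddle point between these two structures has the ester carbonyl group s-trans to the forming C9-C5 double bond.

How high is the barrier of this ring opening, and how far does it differ from one setting to the next?

Energies are electronic, at B3LYP-D3(BJ)/def2-SVP; the barrier is counted from the minimum at the reactant end of the path; each number in a solvent rests on single points at the gas-phase geometries and is set against the gas phase; 0.5 kcal/mol or less counts as about the same. For this ring opening the calculation finds a barrier of 31.6 kcal/mol in the gas phase.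

In the conductor-like model acetonitrile lowers the barrier by 0.2 kcal/mol and toluene lowers it by 0.1 kcal/mol: both count as about the same as in the gas phase. In SMD acetonitrile raises the barrier by 0.8 kcal/mol and toluene raises it by 0.6 kcal/mol. The two continuum models part most for acetonitrile: SMD gives a barrier 1.0 kcal/mol higher than the conductor-like model.

What happens to the charges along the way? By charge is meant the IAO charge.

As drawn, the labelled atoms are the ring carbon C9 with the ester group, the ring carbon C5, the ring nitrogen N6 and the methylene carbon C2, and the bonds that change at them are C9-C2, C9-C5, N6-C2 and C5-N6. Signs aside, the labelled atoms bear about as much charge at the transition state as at the reactant end of the path. Take 100 steps computed alike whose labelled atoms bear about as much charge, signs aside, at the transition state: acetonitrile in the conductor-like model lowers the barrier in 51 of them, leaves it about the same in 33 and raises it in 16; this step is among the 33 with about the same barrier; in SMD acetonitrile raises this step's barrier.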